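Note to self: read this one straight off the drawing. Start at the reactant end of the path, with the ring closed: `COC(=O)[C:4]1=[C:9](c2cc(F)cc(F)c2)[CH2:2][S:5](=O)(=O)[CH2:6]1>>COC(=O)[C:4]([C:9](c1cc(F)cc(F)c1)=[CH2:2])=[CH2:6].O=[S:5]=O`. As drawn, from left to right, this step is a cheletropic loss of sulfur dioxide from a 3-sulfolene to a diene.

The reactant has a five-membered ring. Going round it: S5, C2, C9, C4, C6, and back to S5. S5 carries two oxygens, each drawn double, and has nothing else on it beyond its bonds to the two methylene carbons C2 and C6. C4 and C9 share the ring double bond. C4 bears the methyl ester group, and C9 bears the aryl ring with its two fluorines. C2 is bonded to C9 and C6 to C4, so S5 bridges the two ends of that four-carbon unit.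

Now the right-hand side. S5 leaves with both its oxygens as sulfur dioxide. What stays behind is an open chain of four carbons, with the ester on C4 and the aryl ring on C9, and the five-membered ring is gone. Reading the two sides against each other, two bonds break: C2-S5 and C6-S5. C2, C9, C4 and C6 are joined in the same sequence on both sides, and only the double bonds move: C2-C9 rises to a double bond, C4-C6 rises to a double bond, and C9-C4 drops to a single bond.

Two conventions to pin down here. Bond orders are Wiberg bond orders in the IAO basis. Unless something else is named, an energy here is an electronic energy at B3LYP-D3(BJ)/def2-SVP in the gas phase, and a barrier is counted from the minimum at the reactant end of the path.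

Look at S5 and its bonds to C2 and C6: at 1% of the stretch of the path in which the bonds change the electronic energy at B3LYP-D3(BJ)/def2-SVP in the gas phase is 5.4 kcal/mol above the minimum at the reactant end of the path, with C2-S5 at 1.87 Å (bond order 0.70), C6-S5 at 1.86 Å (0.71).

Where does the transition state lie? The transition state lies at 51% of the stretch of the path in which the bonds change.

And how high does it stand? The calculation gives a 20.2 kcal/mol barrier in electronic energy above the minimum at the reactant end of the path at B3LYP-D3(BJ)/def2-SVP in the gas phase, next to a 34.3 kcal/mol barrier in electronic energy above the minimum at the reactant end of the path at ωB97M-V/def2-TZVP//B3LYP-D3(BJ)/def2-SVP in the gas phase.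

How far have the two breaking bonds changed at that saddle point? The two breaking bonds have made 57% of their change in bond order at the transition state, on average: by that measure (under 40% early, over 60% late) it is central; where it lies on the way, in per cent of the stretch, is another measure. Along the path the bonds change in one stage.

Now S5 once more, with C2 and C6: at 98% of the stretch of the path in which the bonds change the electronic energy at B3LYP-D3(BJ)/def2-SVP in the gas phase is 10.7 kcal/mol above the minimum at the reactant end of the path, with C2-S5 at 2.84 Å (bond order 0.06), C6-S5 at 2.81 Å (0.06).

The point at 98% of that stretch is not the path's end: its energy stands 11.5 kcal/mol above the minimum at the product end of the path. The whole step has a -0.8 kcal/mol reaction energy in electronic energy between the minima at the two ends of the path at B3LYP-D3(BJ)/def2-SVP in the gas phase. The def2-SVP basis is too small for the bonds of oxidised sulfur. With the geometries unchanged, a better level, ωB97M-V/def2-TZVP, gives this step a reaction energy of +11.7 kcal/mol. In electronic energy the step is therefore uphill, not downhill.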